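In `c1n[c:1](C2CCCC2)[n:6][n:4][cH:3]1.OC[C:9]#[CH:7]>>OC[c:9]1[c:1](C2CCCC2)nc[cH:3][cH:7]1.[N:6]#[N:4]` the bonds to make are C3-C7 and C1-C9, and the bonds to break are C3-N4 and N6-C1. As drawn, from left to right, this step is a Diels-Alder reaction of a triazine or pyridazine with an alkyne in which dinitrogen leaves in the same kinetic step. From the saddle point the path followed at this level leads down to the aromatic ring and dinitrogen and passes the bicyclic adduct's geometry without stopping at a minimum. The triazine `[cH:3]1cn[c:1](C2CCCC2)[n:6][n:4]1` is a six-membered ring of three carbons and three nitrogens, with a cyclopentyl group as its one substituent. That group hangs on C1, a ring carbon lying between N6 and the unlabelled ring nitrogen. N6 is bonded to N4, and N4 to C3, a ring carbon carrying a hydrogen. C3 is bonded in turn to the one unlabelled ring carbon, which also carries a hydrogen. The partner, `[CH:7]#[C:9]CO`, is propargyl alcohol, a three-carbon alkyne. C7 is its terminal carbon and carries a hydrogen; C9 is the other alkyne carbon and carries the hydroxymethyl group. C7-C9 is a triple bond on the left of the arrow and a ring bond of the pyridine on the right. The new bonds pair the two reacting carbons that carry a hydrogen, C3 and C7, and the two that carry a substituent, C1 and C9. Two molecules stand on the product side. The first, `OC[c:9]1[cH:7][cH:3]cn[c:1]1C1CCCC1`, is a pyridine, a six-membered ring of five carbons and one nitrogen. Its nitrogen is the unlabelled one of the triazine, bonded to C1 and to the unlabelled carbon. From C1 the ring runs on through C9, C7 and C3, and the cyclopentyl and hydroxymethyl groups stand on neighbouring ring carbons. The second, `[N:6]#[N:4]`, is dinitrogen, and its two atoms are N4 and N6, joined by a triple bond. Both levels are run on one set of geometries, from B3LYP-D3(BJ)/def2-SVP; reaction energies are differences between the separate, relaxed molecules of the two sides; electronic energies in the gas phase are used throughout. For this step the calculation gives a reaction energy of -94.3 kcal/mol at B3LYP/def2-SVP and of -99.1 kcal/mol at B3LYP-D3(BJ)/def2-SVP; the shift is -4.8 kcal/mol. In this class, with 296 steps counted, the median shift is -4.1 kcal/mol, with eight of ten between -5.8 kcal/mol and -3.1 kcal/mol; this step, one of those counted, lies inside that span. With a further step of this class in hand, the estimate of the reaction energy at B3LYP-D3(BJ)/def2-SVP is the value at B3LYP/def2-SVP less 4.1 kcal/mol; 1.7 kcal/mol is the margin (how far that span reaches from its median); the margin tells how well the one level can stand in for the other in this class, not how accurate either is. This step by the rule: -94.3 kcal/mol less 4.1 kcal/mol comes to -98.4 kcal/mol; the value computed at B3LYP-D3(BJ)/def2-SVP is -99.1 kcal/mol, a gap of 0.7 kcal/mol, inside the margin; taken over unchanged, the value at B3LYP/def2-SVP would lie 4.8 kcal/mol from the one at B3LYP-D3(BJ)/def2-SVP.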